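In `C[SiH:2](C)[CH2:5][CH:8]=[O:4]>>C[SiH:2](C)[O:4][CH:8]=[CH2:5]` you have to make Si2-O4 and break Si2-C5. What else changes? In the same step C5-C8 rises to a double bond and C8-O4 drops to a single bond. The silicon moves from C5 to O4, and C8 stays bonded to both of them.

Now make one change. The second reaction is `COc1ccccc1[C:8](=[O:4])[CH2:5][SiH:2](C)C>>COc1ccccc1[C:8]([O:4][SiH:2](C)C)=[CH2:5]`, and the hydrogen on C8 has given way to a 2-methoxyphenyl group, while the silicon keeps its two methyl groups and its own hydrogen. Where does the new group sit relative to the reacting atoms? On C8 itself. As drawn, C8 gains no bond and loses none, yet it carries the two bonds that change their order, and it stands one bond away from O4 and one bond away from C5.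

You now have two members, the hydrogen member and the 2-methoxyphenyl member, and three open questions. What happens to the barrier? What happens at O4, the atom that receives the silicon? And where does each step end?

Begin with the barrier, and with the convention for every energy that comes: what follows is electronic energy at ωB97M-V/def2-TZVP on geometries from B3LYP-D3(BJ)/def2-SVP in the gas phase wherever nothing else is named, with each barrier counted from the reactant at its lowest located minimum. In the calculation, from the hydrogen member to the 2-methoxyphenyl member the barrier in electronic energy above the reactant at its lowest located minimum at ωB97M-V/def2-TZVP//B3LYP-D3(BJ)/def2-SVP in the gas phase goes down by 2.1 kcal/mol, from 31.8 kcal/mol to 29.7 kcal/mol.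

What do the two transition states look like? Here you need the convention for bond orders and charges: the charges are IAO charges and the bond orders are of Wiberg's kind, in the IAO basis, at B3LYP-D3(BJ)/def2-SVP. As for the position along the path, the transition state is central in both members. Take the hydrogen member on its own. Of the two bonds around silicon, which has come further? For this pair of bonds, at the transition state of the hydrogen member, Si2-C5 and Si2-O4 are about equally far along.

Now set the 2-methoxyphenyl member beside it, one item at a time: Si2-O4, the bond that ends on a neighbour of C8, then Si2-C5, then the charges on Si2 and C5. The two members are about the same in the share of its change in bond order that Si2-O4 has made, the share of its change in bond order that Si2-C5 has made, the charge on Si2 and the charge on C5, all at the transition state.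

That leaves O4, bonded to the very atom that carries the new group. What charge does it hold in each member at the saddle point? For that atom, the charge on O4 at the transition state of the 2-methoxyphenyl member, -0.51 e, is more negative than that at the transition state of the hydrogen member, -0.47 e.

Where does each step end? Look at `[CH2:5]=[CH:8][O:4][SiH:2](C)C` and `[CH2:5]=[C:8]([O:4][SiH:2](C)C)c1ccccc1OC`: both have the silicon on O4 and a double bond at C5-C8. Comparing each product with its reactant, the reaction energy in electronic energy between the separate, relaxed molecules of the two sides at ωB97M-V/def2-TZVP//B3LYP-D3(BJ)/def2-SVP in the gas phase for the hydrogen member, -11.5 kcal/mol, is lower than that for the 2-methoxyphenyl member, -7.0 kcal/mol.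

And the two barriers on the method that made the geometries? The barrier in electronic energy above the reactant at its lowest located minimum at B3LYP-D3(BJ)/def2-SVP in the gas phase for the 2-methoxyphenyl member, 33.4 kcal/mol, is lower than that for the hydrogen member, 35.0 kcal/mol.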